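What can be read off before anything is computed? The nitrile oxide `C[C:7]#[N+:6][O-:8]` meets one of two alkenes, `O=[N+]([O-])/[CH:5]=[CH:1]/C(F)(F)F` or `CC/[CH:1]=[CH:5]/[N+](=O)[O-]`. In both alkenes C5 bears the nitro group and C1 bears the group that varies: trifluoromethyl in one member, ethyl in the other. The varied group sits directly on an atom that gains a bond: C7-C1 forms, O8-C5 forms, C7-N6 drops to a double bond, and C1-C5 drops to a single bond. The product holds a five-membered ring of C7, N6, O8, C5 and C1.

What could one foresee from the drawings alone? The forecaster reasoned that C7 would attack C1 as a nucleophile. It reasoned that the nitroalkene would be the electron-poor partner, with its empty orbital concentrated at C1. The ethyl group was expected to raise that orbital slightly. The trifluoromethyl group should lower it further and should make C1 more electrophilic. The forecaster judged the two groups comparable in size, and it concluded that electronics would carry the difference. The forecaster concluded that the trifluoromethyl member should have the lower barrier, and it judged how wide the gap would be.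

The barriers come next, on one footing: what follows is electronic energy at ωB97M-V/def2-TZVP on geometries from B3LYP-D3(BJ)/def2-SVP in the gas phase wherever nothing else is named, with each barrier counted from the separated molecules. The blind forecast that the trifluoromethyl member would have the lower barrier holds: the barrier in electronic energy above the separated molecules at ωB97M-V/def2-TZVP//B3LYP-D3(BJ)/def2-SVP in the gas phase for the ethyl member, 13.4 kcal/mol, is higher than that for the trifluoromethyl member, 8.1 kcal/mol. How wide is the gap? The barrier in electronic energy above the separated molecules at ωB97M-V/def2-TZVP//B3LYP-D3(BJ)/def2-SVP in the gas phase of the trifluoromethyl member lies 5.3 kcal/mol below that of the ethyl member. On that width, the blind forecast of 3.0 kcal/mol for the gap by which the trifluoromethyl member would lie below the other, both barriers taken in electronic energy above the separated molecules at ωB97M-V/def2-TZVP//B3LYP-D3(BJ)/def2-SVP in the gas phase, came out 2.3 kcal/mol too small.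

What has to be known next is how the two transition states are built. The bond orders are of Wiberg's kind, in the IAO basis and the charges are IAO charges, at B3LYP-D3(BJ)/def2-SVP. Where on the path does each one stand? The transition state is early in both members.

The changed group sits on C1. The bond to ask about next is C7-C1. How long is it in each member? C7-C1 at the transition state of the trifluoromethyl member, 2.18 Å, is longer than that bond at the transition state of the ethyl member, 2.12 Å. The other new bond closes at C5, the carbon with the nitro group. What is the length there? O8-C5 at the transition state of the trifluoromethyl member, 2.23 Å, is shorter than that bond at the transition state of the ethyl member, 2.32 Å.

Which charges sit on the alkene carbons? Start at the atom with the changed group: the charge on C1 at the transition state of the trifluoromethyl member, -0.21 e, is more negative than that at the transition state of the ethyl member, -0.13 e. At the nitro end, the charge on C5 at the transition state of the trifluoromethyl member, -0.06 e, is more positive than that at the transition state of the ethyl member, -0.09 e. For the atoms of the nitrile oxide end, the two members are about the same in the charge on C7 and the charge on O8, all at the transition state.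

Where does the step end? The reaction energy in electronic energy between the separate, relaxed molecules of the two sides at ωB97M-V/def2-TZVP//B3LYP-D3(BJ)/def2-SVP in the gas phase for the ethyl member, -49.0 kcal/mol, is higher than that for the trifluoromethyl member, -51.8 kcal/mol.

Does the barrier go along with a bond length at the transition state in this pair?

In this pair the lower barrier in electronic energy above the separated molecules at ωB97M-V/def2-TZVP//B3LYP-D3(BJ)/def2-SVP in the gas phase goes with the shorter O8-C5 distance at the transition state.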